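`C[O:7][C@H:9]1N[CH2:4][C@:8]1(C)O`

Which of the bonds C9-C4, C8-O7, C8-C4 and C9-O7 are made, and which are broken, in `C[O:7][C@H:9]1N[CH2:4][C@:8]1(C)O>>C[O:7][C@@:8](C)(O)[C@H:9]1N[CH2:4]1`? What changes in this step is this: a carbon-carbon bond forms, a carbon-oxygen bond forms, a carbon-carbon bond breaks and a carbon-oxygen bond breaks; the class of this step holds steps that start from one molecule, taken from two public data sets and computed anew, that share one pattern of such changes with it. The class takes in which changing bonds share an atom and leaves out all else in a structure; in size the members go up to 10 non-hydrogen atoms.

What is the reactant? It holds a ring of four atoms: nitrogen, C4, C8 and C9. The nitrogen bears one hydrogen and lies between C4 and C9. C4 is a methylene group, C8 bears a methyl group and a hydroxyl group, and C9 bears one hydrogen and a methoxy group, attached through O7.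

What happens at these atoms? C8-C4 breaks and C9-C4 forms, which passes the methylene carbon C4 from C8 to C9. C9-O7 breaks and C8-O7 forms, which passes the methoxy group from C9 to C8.

What shape do the changing bonds give at the saddle point? There the reacting atoms form a ring of four atoms.

What is new in the product? It holds a ring of three atoms: nitrogen, C4 and C9. C8 now stands outside this ring as a substituent on C9, and it bears the methoxy group, the methyl group and the hydroxyl group.

Counted from the minimum at the reactant end of the path: electronic energies, gas phase, geometries from B3LYP-D3(BJ)/def2-SVP throughout. Between M06-2X/def2-TZVP and ωB97M-V/def2-TZVP this step's barrier moves by +0.4 kcal/mol: from 89.8 kcal/mol to 90.2 kcal/mol. Its class, 95 steps computed alike, has a median of -1.0 kcal/mol for that change, with eight of ten from -2.8 kcal/mol to -0.1 kcal/mol: this step lies over the upper end of that span. The class's median move, -1.0 kcal/mol, is smaller than the allowance, so it is the allowance that counts; what carries over to a next step computed alike is the barrier at M06-2X/def2-TZVP plus the class's median, with an allowance of 1.8 kcal/mol, as an estimate of the barrier at ωB97M-V/def2-TZVP: it held in eight of ten or more of these steps. Taken as it is, this step's barrier at M06-2X/def2-TZVP misses the one at ωB97M-V/def2-TZVP by 0.4 kcal/mol; once the median is added the distance is 1.4 kcal/mol (the sum: 88.8 kcal/mol): within the allowance; for this one step adding the median widens the miss; the allowance is the longer of the span's two sides from the median, so a step beyond the end nearer the median can still lie within the allowance. The 95 steps counted include this step.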